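Bonds to make and break in `CC(C)(Br)[C:6]#[CH:3].C[BH:1]C>>CC(C)(Br)/[CH:6]=[CH:3]/[B:1](C)C`: C3-B1 and C6-H1 form, B1-H1 breaks. One molecule is a terminal alkyne. Its end carbon C3 carries a single hydrogen and is triple-bonded to C6. C6 is attached to a saturated carbon holding a bromine and two methyl groups, which places the bromine two bonds away from C6. The other molecule is dimethylborane, where B1 is joined to three atoms: two methyl carbons and H1. Neither molecule has a ring or a formal charge. New in the product: C3 bears the dimethylboryl group, C6 bears the former H1 next to the bromine-carrying carbon, and C3-C6 is a double bond, drawn with B1 and the bromine-carrying carbon on opposite sides of it.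

We have computed 32 reactions of this reaction's class ourselves and counted them into a card (the numbers of one class's reactions, counted together); as drawn, each of them is a hydroboration of an alkyne by a free monomeric borane, boron and hydrogen adding to one side over four centres; all of them pair a terminal alkyne with dimethylborane, or methoxyethyne with catecholborane; for each the path counted is the one that forms the new stereogenic double bond in the (E) form. The setting: electronic energy, ωB97M-V/def2-TZVP//B3LYP-D3(BJ)/def2-SVP, the gas phase; a barrier is measured from the separated molecules. The barriers on the card centre on a median of 1.6 kcal/mol and, for eight of ten, stay between 0.0 kcal/mol and 3.4 kcal/mol. For a member left out, the estimate by the others' median lies 1.6 kcal/mol from its calculated barrier on the mean; it comes within two kcal/mol for 84% of the members. Made without this reaction, the estimate is 1.6 kcal/mol. This reaction's calculated barrier is 0.7 kcal/mol. This reaction's barrier falls inside the span of eight of ten of the card's barriers. 0.9 kcal/mol too high: so the estimate came out, a miss smaller than the card's mean error of 1.6 kcal/mol. At the saddle point, eight of ten of the card's reactions show C3-B1 at 1.74 Å to 1.82 Å; estimate 1.77 Å, calculation 1.78 Å; eight of ten of the card's reactions show C6-H1 at 1.85 Å to 1.97 Å; estimate 1.87 Å, calculation 1.92 Å; eight of ten of the card's reactions show B1-H1 at 1.23 Å to 1.25 Å; estimate 1.25 Å, calculation 1.24 Å.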